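What happens at each atom when these two molecules join, and what does the calculation make of the step?

Start from the groups in the drawing: `[CH2:4]=[S+:5][O-:1].c1coc([C:7]#[CH:8])n1>>c1coc([C:7]2=[CH:8][O:1][S:5][CH2:4]2)n1`. The step drawn here, read from left to right, is a 1,3-dipolar cycloaddition of a sulfine (a thiocarbonyl oxide) to an alkyne.

The sulfine has a bare methylene end: C4 carries two hydrogens and a double bond to S5. S5 bears the formal positive charge, and O1 bears the formal negative one. The alkyne is terminal. C8 carries a hydrogen, and C7 carries an oxazole ring, attached through the ring carbon that stands between the ring oxygen and the ring nitrogen.

On the right stands a single molecule with a new five-membered ring of three carbons, one sulfur and one oxygen, and the oxazole ring is its substituent on C7. Two bonds are new: C4-C7 joins the methylene carbon to the alkyne carbon that bears the oxazole ring, and O1-C8 joins the oxygen to the alkyne carbon that bears the hydrogen. No atom leaves either molecule. What is gone is multiple bonding: C4-S5 drops to a single bond, and C7-C8, triple on the left, is drawn double on the right. The two formal charges are gone as well.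

Throughout this class two molecules become one; the two reaction energies told here are taken between the separate, relaxed molecules of the two sides, as the product side's energy less the reactant side's; energies, geometries and harmonic frequencies alike come from B3LYP-D3(BJ)/def2-SVP, gas phase. This step's reaction energy is -72.2 kcal/mol in electronic energy and -67.2 kcal/mol with zero-point energy: a correction of +5.0 kcal/mol. Zero-point energy is what vibrations hold even at absolute zero; where two molecules join, part of their translation and rotation turns into new vibrations, which add to the product side's zero-point energy. Across all classes, over 22,029 computed steps in which two molecules become one (none larger than 28 non-hydrogen atoms), the median of the corrections is +4.5 kcal/mol and four in five fall between +3.4 kcal/mol and +5.6 kcal/mol; a step of an unknown class can go by this: add 4.5 kcal/mol to its electronic reaction energy, give or take 1.1 kcal/mol. That margin comes from the classes counted, most of them cycloadditions, and holds less often outside them. In this class by itself 679 steps are counted: a median correction of +4.3 kcal/mol, with four in five from +3.8 kcal/mol to +4.8 kcal/mol; this step lies over that range. The class's rule gives a further step's reaction energy with zero-point energy as its electronic reaction energy plus 4.3 kcal/mol, give or take 0.5 kcal/mol, as far as that range reaches from the median; it is the correction's spread that the margin measures: how accurate the reaction energy is at this level is another matter. For this step the count of molecules alone leads to -67.7 kcal/mol, the calculation to -67.2 kcal/mol: a gap of 0.5 kcal/mol, inside the count's margin of 1.1 kcal/mol. Worked with the class's median, -72.2 kcal/mol plus 4.3 kcal/mol comes to -67.9 kcal/mol, 0.7 kcal/mol from the computed -67.2 kcal/mol, outside the class's margin of 0.5 kcal/mol; on this step the rule by the count of molecules is the closer of the two. The def2-SVP basis is too small for the bonds of oxidised sulfur. B3LYP-D3(BJ)/def2-SVP puts this step's electronic reaction energy too low: on the same geometries ωB97M-V/def2-TZVP gives -58.6 kcal/mol.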